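The bonds to be made and broken stand in `N#Cc1ccc([S@:4](=O)[O:3][CH2:7][CH:5]=[CH2:6])cc1>>N#Cc1ccc([S@@:4](=O)([CH2:6][CH:5]=[CH2:7])=[O:3])cc1`: C6-S4 forms, and C7-O3 breaks. As drawn, from left to right, this step is a [2,3] rearrangement of an allyl sulfinate to an allyl sulfone. The reactant is a sulfinate ester. Its sulfur, S4, is drawn as a stereocentre and bears a benzene ring, an unlabelled oxygen drawn double, and O3. The benzene ring carries a cyano group para to S4. O3 links S4 to the allyl chain, in which C7 is the methylene carbon on oxygen, C5 the central methine carbon and C6 the terminal methylene carbon of the double bond C6-C5. At the saddle point the reacting atoms S4, O3, C7, C5 and C6 form a ring of five atoms. In the product, a sulfone, C6-S4 is the new bond and C7-O3 is lost. C6-C5 drops to a single bond, and C5-C7 rises to a double bond, with C7 now the terminal methylene carbon. O3-S4 rises to a double bond, and S4 now bears two oxygens drawn double, the benzene ring and C6.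

The two barriers are taken from the reactant at its lowest located minimum; one level serves throughout, B3LYP-D3(BJ)/def2-SVP in the gas phase, for geometries and harmonic frequencies too; in this class one molecule passes through the saddle point. Zero-point energy is what a molecule's vibrations keep at absolute zero; a barrier takes in its change from starting point to saddle point. With zero-point energy the barrier of this step reads 34.9 kcal/mol, in electronic energy 36.0 kcal/mol: they differ by the correction, -1.1 kcal/mol. Four in five of 48 counted steps of the class show a correction from -1.4 kcal/mol to -0.9 kcal/mol, median -1.1 kcal/mol; this step's correction lies inside that range. The rule to carry over: electronic barrier less 1.1 kcal/mol gives the barrier with zero-point energy, within 0.3 kcal/mol for at least four in five counted steps. On this step the rule predicts 34.9 kcal/mol, the calculation finds 34.9 kcal/mol, 0.0 kcal/mol away, inside the margin.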